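For the step `C[c:2]1[c:4](O)o[c:9](O)[cH:6]1>>C[C:2]1=[CH:6][C@@:9]2(O)O[C@:4]21O`, which bonds change between the labelled atoms, and what barrier and what margin belong to it?

This step is classed by the bonds that change in it: a carbon-carbon bond forms, an aromatic carbon-carbon bond becomes a double bond, two aromatic carbon-carbon bonds become single bonds and two aromatic carbon-oxygen bonds become single bonds; the other members are steps that start from one molecule, taken from a public data set and computed anew, that share this pattern. Membership goes by the changing bonds and by which of them share an atom, not by what else the molecule bears; the largest member has 10 non-hydrogen atoms.

The one bond to be made is C4-C9, and no bond is broken outright. C4-C2 drops to a single bond, C9-C6 drops to a single bond, and C2-C6 rises to a double bond. The reactant is a furan with five ring atoms: the ring oxygen, C4, C2, C6 and C9, in that order round the ring. Hydroxy groups stand on C4 and C9, the two carbons that flank the ring oxygen. C2, next to C4, carries a methyl group; C6, next to C9, carries a hydrogen. Neither structure has a formal charge. The product has two rings where the reactant has one. New in it is a four-membered carbon ring of C4, C2, C6 and C9, which contains the C2-C6 double bond, and a three-membered ring of C4, C9 and the oxygen, the two rings sharing C4-C9. C4 and C9 are now stereocentres, each bearing its hydroxy group, the oxygen of the three-membered ring, the other of the pair and one ring carbon. C2 and C6 are now the two alkene carbons.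

In this class one molecule passes through the saddle point; its barriers here are measured from the minimum at the reactant end of the path, at B3LYP-D3(BJ)/def2-SVP, on that level's own geometries and harmonic frequencies, the gas ideal at 1 atm, 298.15 K. From electronic to Gibbs free energy a barrier adds three changes: zero-point energy, thermal enthalpy, and entropy times minus the temperature. This step has an electronic barrier of 89.5 kcal/mol; in free energy it stands at 87.5 kcal/mol: a correction of -2.0 kcal/mol. 57 steps of the class are counted: their median correction is -2.7 kcal/mol, and four of five run from -3.5 kcal/mol to -1.8 kcal/mol; this step's correction lies inside that range. Taking 2.7 kcal/mol off the electronic barrier of each of these steps gave the one in free energy to within 0.9 kcal/mol in at least four cases in five: the margin to keep. On this step the rule predicts 86.8 kcal/mol, the calculation finds 87.5 kcal/mol, 0.7 kcal/mol away, inside the margin.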